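Student: How close can somebody come to the transition state of this cycloaddition from the drawings alone?

Let us begin with what the forecaster could see. It had the two drawn reactants, the drawn product, the list of bonds that change, and the method that was to be used. It had no energy, no length and no bond order from the calculation. For the names, partner A is `[CH2:4]=[N+:9]=[N-:7]`, which bears C4, N7 and N9, and partner B is `CO/[CH:8]=[CH:2]/[N+](=O)[O-]`, which bears C2 and C8. The labelled reaction is `[CH2:4]=[N+:9]=[N-:7].CO/[CH:8]=[CH:2]/[N+](=O)[O-]>>CO[C@@H:8]1[N:7]=[N:9][CH2:4][C@H:2]1[N+](=O)[O-]`. Reading the drawings, C4-C2 forms and N7-C8 forms, so a ring of five atoms closes. In that ring C8 carries the methoxy group and C2 carries the nitro group.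

Now the reasoning. The forecaster pictured the alkene as polarised by its two groups, and it thought that the carbon end of the dipole would be its nucleophilic end. The forecaster judged the pairing of ends in this path to be electronically mismatched. It reasoned that nothing would then push one new bond along at the expense of the other, so it expected both to be formed to a comparable extent. The carbon-carbon contact was expected to be slightly the shorter of the two, because the forecaster thought carbon-carbon bonding intrinsically stronger. The forecaster argued that the mismatch should raise the barrier, and that the methoxy group should dampen the alkene further. The forecaster reasoned that a strong release of heat would push the saddle point toward the reactants, but it thought that the barrier and the even bond formation would keep it central.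

On to the computed geometry, beginning with the carbon-carbon contact. The optimised saddle point has C4-C2 at 2.19 Å at the transition state. The forecast of 2.25 Å for C4-C2 was 0.06 Å too long, which counts as a hit. The second contact joins the terminal nitrogen to the carbon that bears the methoxy group, and there the structure shows N7-C8 at 2.22 Å. For this length, the forecast of 2.38 Å for N7-C8 was 0.16 Å too long.

Lengths tell one part; bond orders tell how much bonding is there. A word on definitions: the bond orders are of Wiberg's kind, in the IAO basis and the charges are IAO charges, at B3LYP-D3(BJ)/def2-SVP. In these terms, C4-C2 has made 36% of its change in bond order at the transition state, and N7-C8 has made 34% of its change in bond order. Averaged, the two forming bonds have made 35% of their change in bond order on average. Regarding the position of the saddle point along the path, the blind forecast that the transition state would be central does not hold: the transition state is early.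

That leaves the height of the climb, which needs a convention: what follows is enthalpy at ωB97M-V/def2-TZVP on geometries from B3LYP-D3(BJ)/def2-SVP in the gas phase wherever nothing else is named, with each barrier counted from the separated molecules. The product side lies at a reaction energy in enthalpy between the separate, relaxed molecules of the two sides at ωB97M-V/def2-TZVP//B3LYP-D3(BJ)/def2-SVP in the gas phase that comes to -31.6 kcal/mol. For the climb itself the calculation finds a barrier in enthalpy above the separated molecules at ωB97M-V/def2-TZVP//B3LYP-D3(BJ)/def2-SVP in the gas phase that comes to 17.5 kcal/mol. On that number, the blind forecast of 14.0 kcal/mol for the barrier in enthalpy above the separated molecules at ωB97M-V/def2-TZVP//B3LYP-D3(BJ)/def2-SVP in the gas phase was 3.5 kcal/mol too low.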